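Which bonds between labelled atoms have to be made and broken in `CC[CH:6]=[N+:2]=[N-:9].c1coc([C:3]#[CH:5])n1>>CC[C@@H:6]1[N:2]=[N:9][C:3](c2ncco2)=[CH:5]1`? Two bonds form: C6-C5 and N9-C3. The drawing marks no bond as broken outright. Instead, C6-N2 drops to a single bond, and C5-C3 goes from a triple to a double bond. The step drawn here, read from left to right, is a 1,3-dipolar cycloaddition of a diazo compound to an alkyne.

What is each molecule? The diazo compound `CC[CH:6]=[N+:2]=[N-:9]` holds the chain of C6, N2 and N9, with a formal positive charge on N2 and a formal negative charge on N9. The alkyne `[CH:5]#[C:3]c1ncco1` holds the triple bond between C3 and C5, and that triple bond stands on an oxazole ring. The product `CC[C@H:6]1[CH:5]=[C:3](c2ncco2)[N:9]=[N:2]1` is a five-membered ring of C6, N2, N9, C3 and C5, and it carries no formal charge.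

What sits on the reacting atoms? C6 bears an ethyl group and one hydrogen. N2 and N9 bear no group at all. C3 bears the oxazole ring, joined through the ring carbon that stands between the ring oxygen and the ring nitrogen. C5 bears one hydrogen.

Which end of the one molecule meets which end of the other? The carbon with the ethyl group, C6, meets the alkyne carbon with the hydrogen, C5. The terminal nitrogen, N9, meets the alkyne carbon with the oxazole ring, C3.

What does the new ring hold as drawn? C6 is now a saturated ring carbon and a stereocentre, bonded to N2, C5, the ethyl group and its hydrogen. N2 and N9 are drawn with a double bond between them on both sides of the arrow. C3 and C5 share the ring's carbon-carbon double bond, with the oxazole ring on C3 and the hydrogen on C5. The oxazole ring itself is drawn alike on both sides.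

What stands between the two ends of the path? In the calculation, a saddle point lies there, at which the reacting atoms form a ring of five atoms.

Energies are electronic, at B3LYP-D3(BJ)/def2-SVP in the gas phase, counted from the complex of the two partners; how far a bond has come means the share made of its change in Wiberg bond order between the path's two ends. 13.6 kcal/mol up to the saddle point, -52.9 kcal/mol from end to end of the path. The saddle point in numbers: C6-C5 2.16 Å (bond order 0.33) and N9-C3 2.54 Å (bond order 0.17). There the two forming bonds have come 24% of their way on the mean; in its class, 277 steps computed alike, the median is 26% and eight of ten lie between 23% and 29%: this step lies at the lower edge of that span, within a point of its end. Cut in two at their median reaction energy, -44.4 kcal/mol, these steps part so: the more downhill half has its saddle points at a median of 25%, the other half at 28%: in this class the bonds have come less far at the saddle points of the more downhill steps; this step is of the more downhill half. Beside two other classes computed alike, from the most downhill on, each with its median reaction energy and the median of how far the bonds have come at its saddle points: this step's own class, 277 steps: -44.4 kcal/mol, 26%; 181 steps of the kind a Diels-Alder reaction of a 2-pyrone with an alkene: -14.4 kcal/mol, 40%; 213 steps of the kind a 1,5-shift of an acyl group between the two oxygens of an enol ester of a 1,3-dicarbonyl compound: +0.2 kcal/mol, 50%. Eight of ten or more of the steps of this step's class keep within 3 points of its median; allow for as much on a next step of the class; less far the more downhill that next step is. At the more reliable ωB97M-V/def2-TZVP the median reaction energy for the Diels-Alder reaction of a 2-pyrone with an alkene would be about -21 kcal/mol in place of -14.4 kcal/mol.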